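`COC(OC)/C(C)=[C:1]1\[CH2:6][C:7](=O)[O:5]1`

C6-C1 and C7-O5 are the two bonds that have to break in `COC(OC)/C(C)=[C:1]1\[CH2:6][C:7](=O)[O:5]1>>COC(OC)C(C)=[C:1]=[O:5].O=[C:7]=[CH2:6]`.

The step drawn here, read from left to right, is a [2+2] cycloreversion of a 4-alkylidene beta-lactone to two ketenes.

What is the molecule on the left? It is a lactone built on a four-membered ring. The ring atoms are C1, C6, C7 and O5, in that sequence, with O5 bonded back to C1.

What sits at these atoms? C1 carries no hydrogen; its double bond leads out of the ring to a carbon that bears a methyl group and a dimethoxymethyl group. C6 is a methylene carbon. C7 is the carbonyl carbon of the lactone. O5 is the ring oxygen and carries nothing further.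

What stands on the right? Two separate ketenes. In `COC(OC)C(C)=[C:1]=[O:5]`, C1 is the central carbon, double-bonded to O5 and to the carbon with the methyl and dimethoxymethyl groups. In `[CH2:6]=[C:7]=O`, C7 is the central carbon, double-bonded to its carbonyl oxygen and to C6, which has only its two hydrogens besides.

What is new on the product side? No bond joins two atoms that were apart in the reactant. O5-C1 rises to a double bond, and C6-C7 rises to a double bond.

The geometries come from B3LYP-D3(BJ)/def2-SVP and stay the same at both levels; electronic energies in the gas phase are used throughout; by reaction energy is meant the difference between the separate, relaxed molecules of the two sides.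

For this step the calculation gives a reaction energy of 30.1 kcal/mol at B3LYP-D3(BJ)/def2-SVP and of 24.0 kcal/mol at B3LYP-D3(BJ)/def2-TZVP; the shift is -6.1 kcal/mol.

Within the class, over 54 counted steps, the median shift is -6.3 kcal/mol, with eight of ten between -7.4 kcal/mol and -6.0 kcal/mol; this step, one of those counted, lies inside that span.

For a further step in this class, its reaction energy at B3LYP-D3(BJ)/def2-SVP less 6.3 kcal/mol stands for the one at B3LYP-D3(BJ)/def2-TZVP, allowing 1.1 kcal/mol, as far as that span reaches from the median; such a margin covers the move from one level to the other and says nothing of the error left at the second.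

For this step the rule yields 30.1 kcal/mol less 6.3 kcal/mol, that is 23.8 kcal/mol, against 24.0 kcal/mol at B3LYP-D3(BJ)/def2-TZVP, 0.2 kcal/mol away, inside the margin. With the geometries unchanged, a better level, ωB97M-V/def2-TZVP, gives this step a reaction energy of +30.4 kcal/mol.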